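To the forecaster, `C[N:2](N)[C@@H:8](N)[C@H:1](C)[NH2:3]>>C[N:2](N)[C@H:1](C)[CH:8](N)[NH2:3]` looked at first like a swap in which two nitrogens would trade carbons across a retained carbon-carbon bond. The drawing gives the inventory. In the reactant, C1 carries the methyl group and N3, while C8 carries N2 and a second amino group, and N2 itself bears a methyl group and an amino group. C8-N3 and C1-N2 form, C8-N2 and C1-N3 break, and the bond between C1 and C8 stays in place.

The forecaster pictured both nitrogens bridging C1 and C8 in a four-centre core. It reasoned that each nitrogen would have to bond partly to both carbons, and that this arrangement would be costly. The forecaster argued that the nitrogen lone pairs could ease any lack of electrons at the carbons, but that this help should be limited. The forecaster judged that the cost of the core would decide the barrier. The forecaster reasoned that reactant and product would lie close in energy, each having one methyl-bearing carbon with a single nitrogen and one carbon with two. It expected the transition state to stand near the midpoint of the path for that reason. Both C1-N2 and C1-N3 should be stretched to partial bonds of nearly equal length at that point. It expected C1-N3, the breaking bond, to be marginally the longer of the two.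

What has to be known before any energy can mean something? Where the atoms stand. The calculation starts C1-N3 at a C1-N3 distance of 1.46 Å at the reactant end of the path and takes it to a C1-N3 distance of 1.64 Å at the transition state. The forecast of 2.08 Å for C1-N3 came out 0.44 Å too long. And the bond that replaces it on C1? The optimised structure has a C1-N2 distance of 2.47 Å, with a C1-N2 distance of 1.47 Å at the product end of the path as its goal. The blind forecast of 2.05 Å for C1-N2 at the transition state came out 0.42 Å too short. That leaves the two bonds at C8, which need checking as well. The computed geometry has a C8-N2 distance of 2.59 Å, beside a C8-N3 distance of 1.68 Å.

What does this arrangement cost? Some ground rules have to come before an answer. What follows is electronic energy at ωB97M-V/def2-TZVP on geometries from B3LYP-D3(BJ)/def2-SVP in the gas phase wherever nothing else is named, with each barrier counted from the minimum at the reactant end of the path. The two ends of the path need settling, and for them the calculation has a -0.3 kcal/mol reaction energy in electronic energy between the minima at the two ends of the path at ωB97M-V/def2-TZVP//B3LYP-D3(BJ)/def2-SVP in the gas phase. The height of the climb is the next unknown, and the computed answer is a barrier in electronic energy above the minimum at the reactant end of the path at ωB97M-V/def2-TZVP//B3LYP-D3(BJ)/def2-SVP in the gas phase that comes to 91.9 kcal/mol. The blind forecast of 58.0 kcal/mol for the barrier in electronic energy above the minimum at the reactant end of the path at ωB97M-V/def2-TZVP//B3LYP-D3(BJ)/def2-SVP in the gas phase came out 33.9 kcal/mol too low.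

Distances alone leave open how far each bond has really travelled, so a second measure is needed. Charges are IAO charges and bond orders are Wiberg bond orders in the IAO basis, at B3LYP-D3(BJ)/def2-SVP. For the two bonds being made, the calculation has a C8-N3 bond order of 0.64 at the transition state and a C1-N2 bond order of 0.14. For the two being broken, it has a C8-N2 bond order of 0.04 and a C1-N3 bond order of 0.70. Has charge moved at the nitrogens? N2 goes from a charge of -0.18 e on N2 at the reactant end of the path to a charge of -0.56 e on N2 at the transition state. N3 goes from a charge of -0.56 e on N3 at the reactant end of the path to a charge of -0.42 e on N3 at the transition state.

Is there an intermediate to look for? The path runs in one stage. Which change runs ahead within it? Along the path C8-N2 changes before C1-N2, and along the path C8-N2 changes before C1-N3. How far has each bond come, measured against its own full change? C8-N2 has covered 97% of the way to its product bond order at the transition state, while C8-N3 has covered 63% of the way to its product bond order. C1-N3 has covered 32% of the way to its product bond order, and C1-N2 has covered 12% of the way to its product bond order. On average the four forming and breaking bonds stand at 51% of their change in bond order. One question remains, the position of this point along the path: the blind forecast that the transition state would be central holds: this is a central transition state.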